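What barrier does this step have, and what margin belongs on a further reaction of its class? Groups sit on three of the reacting atoms in `COc1cccc([C:9]#[N+:5][S-:6])c1.C[C:2]#[C:8]Br>>COc1cccc(-[c:9]2[n:5][s:6][c:2](C)[c:8]2Br)c1`: a substituted benzene ring on C9, a methyl group on C2 and a bromine atom on C8. The step drawn here, read from left to right, is a 1,3-dipolar cycloaddition of a nitrile sulfide to an alkyne. The nitrile sulfide `COc1cccc([C:9]#[N+:5][S-:6])c1` is a chain of three atoms, C9, N5 and S6. C9 and N5 are joined by a triple bond, N5 carries a formal positive charge, S6 a formal negative charge, and S6 bears no substituent. N5 bears none either, which leaves C9 as the one substituted atom of the chain. Its benzene ring carries a methoxy group in the meta position, two ring bonds from the carbon joined to C9. The alkyne `C[C:2]#[C:8]Br` has its triple bond between C2 and C8. C2 bears the methyl group and C8 the bromine atom, so the two alkyne carbons carry different groups. The ends of the chain, C9 and S6, pair with these two carbons: as drawn, C9 joins C8, the carbon with bromine, and S6 joins C2, the carbon with the methyl group. Two bonds form, C9-C8 and S6-C2, and no bond breaks. C9-N5 and C8-C2, both triple as drawn on the left, are triple no longer on the right: each is now a bond of the new ring. Every atom of both reactants stands in the product. The product `COc1cccc(-[c:9]2[n:5][s:6][c:2](C)[c:8]2Br)c1` holds a new five-membered ring, an isothiazole. In it C9 bears the benzene ring, C2 the methyl group and C8 the bromine atom, while N5 and S6 bear no substituent and no formal charge. Counted from the separated molecules; in this class two molecules meet at the saddle point; all at B3LYP-D3(BJ)/def2-SVP, geometries and harmonic frequencies too, as ideal gases at 298.15 K and 1 atm each. A Gibbs free energy of activation adds to the electronic barrier the changes in zero-point energy, thermal enthalpy and, times minus the temperature, entropy. 9.0 kcal/mol in electronic energy, 20.7 kcal/mol in free energy: a correction of +11.7 kcal/mol. By itself the entropy term is +11.4 kcal/mol: two molecules that moved freely are one unit at the saddle point, and that motion is now vibration. 337 reactions of the class are counted: their median correction is +12.0 kcal/mol, and four of five run from +10.6 kcal/mol to +13.8 kcal/mol; here it lies inside that range. A margin of 1.8 kcal/mol around the electronic barrier plus 12.0 kcal/mol took in at least four in five of these reactions: keep it for a further reaction. For this reaction the sum is 21.0 kcal/mol, the computed barrier 20.7 kcal/mol: a gap of 0.3 kcal/mol, inside the margin.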